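The bonds that change in `C/[CH:7]=[CH:8]/C(=[OH+])[C:3](C(F)(F)F)=[CH2:6]>>C[C@@H:7]1[CH2:6][C+:3](C(F)(F)F)C(O)=[CH:8]1` are C6-C7, C6-C3 and C8-C7. As drawn, from left to right, this step is a Nazarov cyclisation. The reactant is a cation, a divinyl ketone protonated at its oxygen, so the formal positive charge stands on that oxygen. The carbonyl carbon carries no label and links two alkene units. On one side lies C8, a carbon with one hydrogen, double-bonded to C7, and C7 bears a methyl group and one hydrogen. On the other side lies C3, which bears a trifluoromethyl group and is double-bonded to C6, a methylene end. The carbon chain therefore runs C7, C8, the carbonyl carbon, C3, C6, five carbons in all, and its two ends are the atoms that have to meet. The methyl group and the trifluoromethyl group are the only carbon substituents on this chain. As drawn, no bond breaks outright. C6-C7 is the new bond. C6-C3 drops to a single bond, and C8-C7 drops to a single bond. The product is again a cation, now with a five-membered carbocycle closed by the new bond. C6 is a ring methylene, and C7 is a stereocentre as drawn, bearing the methyl group. The formal positive charge stands on C3, beside the trifluoromethyl group, and the oxygen is a neutral hydroxyl group on the former carbonyl carbon, which now has a double bond to C8. Both barriers are electronic energies in the gas phase, counted from the reactant at its lowest located minimum, on geometries from B3LYP-D3(BJ)/def2-SVP. This step's barrier reads 24.4 kcal/mol at B3LYP/def2-SVP and 23.4 kcal/mol at B3LYP-D3(BJ)/def2-SVP, a move by -1.0 kcal/mol. For that change the class's median is -1.5 kcal/mol over 73 steps computed alike; eight of ten lie between -2.3 kcal/mol and -0.6 kcal/mol; this step lies inside that span. For a next step of this class computed alike: add the class's median to the barrier at B3LYP/def2-SVP and allow for 0.9 kcal/mol: in eight of ten or more of these steps the sum lay that near the barrier at B3LYP-D3(BJ)/def2-SVP. For this step too the sum came within the allowance: 22.9 kcal/mol, 0.5 kcal/mol from its barrier at B3LYP-D3(BJ)/def2-SVP; with nothing added the two barriers lie 1.0 kcal/mol apart; this step is itself among the 73 steps counted.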